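In `N#CC[C:1]#[N+:2][S-:8].N#CC[N:6]=[CH2:3]>>N#CC[C:1]1=[N:2][S:8][N:6](CC#N)[CH2:3]1`, the bonds to be made are C1-C3 and S8-N6, and what has to give way is multiple bonding in C1-N2 and C3-N6. As drawn, from left to right, this step is a 1,3-dipolar cycloaddition of a nitrile sulfide to an imine. This way round is one of two ways in which these two partners could add; calculation alone does not settle which way such partners take in an experiment. On the left stands the nitrile sulfide: C1 is triply bonded to N2, N2 carries the formal positive charge, and S8, bonded to N2, carries the formal negative charge. A cyanomethyl group sits on C1. The imine has a double bond between N6 and C3; C3 is a methylene end with two hydrogens, and N6 bears a second cyanomethyl group. On the right stands one neutral molecule, whose five-membered ring is made of two carbons, two nitrogens and one sulfur. C1-C3 is a new bond, joining the nitrile carbon to the methylene end. S8-N6 is a new bond, joining sulfur to the imine nitrogen and placing S8 between N2 and N6. C1-N2 is drawn as a double bond in the product, and C3-N6 drops to a single bond. The formal charges on N2 and S8 are gone. A reaction energy is the difference between the separate, relaxed molecules of the two sides; both levels are run on one set of geometries, from B3LYP-D3(BJ)/def2-SVP; the energies are electronic, in the gas phase. This step's reaction energy reads -37.3 kcal/mol at B3LYP-D3(BJ)/def2-SVP and -35.6 kcal/mol at B3LYP-D3(BJ)/def2-TZVP; the shift is +1.7 kcal/mol. In this class, with 69 steps counted, the same change of level shifts the reaction energy by +5.1 kcal/mol in the median, by +3.6 kcal/mol to +6.6 kcal/mol in eight of ten; this step, not one of those counted, lies under that span. With a further step of this class in hand, the reaction energy at B3LYP-D3(BJ)/def2-TZVP is estimated as the one at B3LYP-D3(BJ)/def2-SVP plus 5.1 kcal/mol, with a margin of 1.5 kcal/mol (how far the span above reaches from its median); the margin tells how well the one level can stand in for the other in this class, not how accurate either is. This step by the rule: -37.3 kcal/mol plus 5.1 kcal/mol comes to -32.2 kcal/mol; the value computed at B3LYP-D3(BJ)/def2-TZVP is -35.6 kcal/mol; 3.4 kcal/mol apart, outside the margin. B3LYP-D3(BJ)/def2-TZVP puts this step's reaction energy too high: on the same geometries ωB97M-V/def2-TZVP gives -46.1 kcal/mol.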